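`C[Si](C)(C)[N:3]=[N+:6]=[N-:7].CC(=O)N[CH:2]=[CH2:8]>>CC(=O)N[C@H:2]1[N:7]=[N:6][N:3]([Si](C)(C)C)[CH2:8]1`

`C[Si](C)(C)[N:3]=[N+:6]=[N-:7].COC[CH:2]=[CH2:8]>>COC[C@H:2]1[N:7]=[N:6][N:3]([Si](C)(C)C)[CH2:8]1`

The pair shown is made of two reactions of a single class: each time, from left to right as drawn, a 1,3-dipolar cycloaddition of an azide to an alkene.

Both reactions start from the same azide, with the trimethylsilyl group on N3, N6 in the middle and N7 at the end of the chain. Beside it on the left-hand side stands an alkene of carbons C2 and C8, with C8 as a methylene end. On the right-hand side of each reaction stands one molecule, a ring of five atoms: C2, N7, N6, N3 and C8 in that order around the ring. The ring has two bonds that the left-hand side lacks: N3-C8 and N7-C2 are new. No bond is lost outright: C8-C2 drops to a single bond, and N3-N6 drops to a single bond as well. The plus charge on N6 and the minus charge on N7 of the drawn azide are gone from the right-hand side. The one changed group is the substituent on C2. In the acetamido member it is the acetamido group, joined to C2 through its nitrogen; in the methoxymethyl member it is the methoxymethyl group, joined to C2 through its methylene carbon. On each side that group sits directly on C2, one of the atoms whose bonds change: an alkene carbon on the left-hand side, a ring carbon bonded to N7 and C8 on the right-hand side.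

Both reaction energies are defined alike: the difference between the separate, relaxed molecules of the two sides, with the left-hand side subtracted; two reaction energies within 1.0 kcal/mol of each other are too close to call; otherwise the more negative one is named as the lower; the four numbers rest on the structures optimised in the gas phase; neither the kind of energy nor the level changes: each number is an electronic reaction energy at B3LYP-D3(BJ)/def2-SVP.

In the gas phase, -19.2 kcal/mol is computed as the reaction energy of the acetamido member, -23.6 kcal/mol as that of the methoxymethyl member; the difference comes to 4.4 kcal/mol, and the lower value belongs to the methoxymethyl member.

The acetamido member has a reaction energy of -18.9 kcal/mol in a conductor-like polarizable continuum model of toluene, the methoxymethyl member one of -23.8 kcal/mol, so that the methoxymethyl member lies 4.9 kcal/mol lower.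

Run the methoxymethyl member's reaction forwards and the acetamido member's backwards, on paper: the energy of that exchange is the methoxymethyl member's reaction energy less the acetamido member's.

On going from the gas phase to the conductor-like model of toluene the reaction energy of the acetamido member shifts by +0.3 kcal/mol, the one of the methoxymethyl member by -0.2 kcal/mol; the difference reads -4.4 kcal/mol in the gas phase and -4.9 kcal/mol in the conductor-like model of toluene and so changes by 0.5 kcal/mol.

The count for this class covers 837 pairs built from 758 reactions: a pair's difference changes by a median of 0.3 kcal/mol, against 0.5 kcal/mol for a reaction energy alone, both as sizes; in eight pairs out of ten the change is 0.7 kcal/mol or less; ranking is possible in the gas phase for 574 pairs: in the conductor-like model of toluene the ranking comes out the same in 541, opposite in none, too close to call in 33; this pair is one of the pairs counted for the class.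

In the case of one more pair from this class, the difference in the conductor-like model of toluene can be put equal to the one in the gas phase, a rule that is off by 0.7 kcal/mol or less eight times out of ten; of the 574 ranked pairs the ranking survives in 541; a difference changes by 0.3 kcal/mol in the median, a reaction energy on its own shifts by 0.5 kcal/mol: more, though not twice as much; agreement between the two settings is counted; the accuracy of the continuum model is a separate matter.

This pair's own difference changes by 0.5 kcal/mol between the two settings, within the rule's 0.7 kcal/mol; and the methoxymethyl member keeps the lower reaction energy from the gas phase to the conductor-like model of toluene.

How often such an estimate holds was counted on some computed cases of the class; for further cases it may hold less often.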